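The ring of atoms in which the bonds change has five members at the transition state, and it comes from this reaction: `C[CH:3]=[N+:1]=[N-:9].CC(=O)O[CH:4]=[C:6](C)C>>CC(=O)O[C@H:4]1[C@@H:3](C)[N:1]=[N:9][C:6]1(C)C`. Partner by partner, then. `C[CH:3]=[N+:1]=[N-:9]` is diazoethane. Its reacting chain runs C3, N1, N9: C3 carries a methyl group and a hydrogen, N1 carries the formal plus, and N9, the terminal nitrogen, carries the formal minus. `CC(=O)O[CH:4]=[C:6](C)C` is an alkene with unlike ends. C4 carries a hydrogen and the oxygen of the ester group, and C6 carries two methyl groups. Which end meets which? Read it off the product, `CC(=O)O[C@H:4]1[C@@H:3](C)[N:1]=[N:9][C:6]1(C)C`: C3 is bonded to C4 and N9 is bonded to C6. Note to self: the carbon end of the chain goes to the oxygen-bearing carbon, the nitrogen end to the carbon with the two methyl groups. Walking round the drawn product gives C4, C3, N1, N9, C6 and back to C4, a five-membered ring with a nitrogen-nitrogen double bond in it. C3-N1 drops to a single bond, and so does C4-C6. Both formal charges of diazoethane are gone in the product, which is neutral at every atom as drawn. C3 now bears the methyl group, a hydrogen, N1 and C4. C4 bears the ester oxygen, a hydrogen, C3 and C6. C6 bears its two methyl groups, N9 and C4. C3 and C4 are drawn as stereocentres. How high is the climb to the saddle point between these structures?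

Energies are electronic, at B3LYP-D3(BJ)/def2-SVP; the barrier is counted from the complex of the two partners; each number in a solvent rests on single points at the gas-phase geometries and is set against the gas phase; 0.5 kcal/mol or less counts as about the same. The calculation puts this step at a barrier of 18.6 kcal/mol in the gas phase. For acetonitrile, the conductor-like model leaves the barrier unchanged to the tenth of a kcal/mol; SMD lowers it by 0.2 kcal/mol: both count as about the same as in the gas phase. For toluene, the conductor-like model leaves the barrier unchanged to the tenth of a kcal/mol; SMD leaves it unchanged to the tenth of a kcal/mol: both count as about the same as in the gas phase. Between the two solvents in the conductor-like model the barrier differs by 0.0 kcal/mol, which counts as about the same. By charge is meant the IAO charge. The labelled atoms are C3, N1 and N9 of diazoethane and C4 and C6 of the alkene: C3-C4 and N9-C6 form, C3-N1 and C4-C6 drop to single bonds, and N1-N9 is drawn double on both sides of the arrow. Signs aside, the labelled atoms bear 0.29 e less charge at the transition state than at the reactant end of the path. Of every 100 steps computed alike whose labelled atoms bear over 0.10 e less charge, signs aside, at the transition state, acetonitrile in the conductor-like model lowers the barrier in 31, leaves it about the same in 36 and raises it in 33: this step is one of the 36 with about the same barrier; in SMD acetonitrile leaves this step's barrier about the same.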